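`CO[C:4](=O)[C@@:1]1(C)[CH:6]=[CH:3][CH:5]=[C:2]1OC(C)C`

The ring carbon C1 carries a methyl group and a methyl ester group, and its ring neighbour C2 carries an isopropoxy group: `CO[C:4](=O)[C@@:1]1(C)[CH:6]=[CH:3][CH:5]=[C:2]1OC(C)C>>CO[C:4](=O)[C@@H:6]1[C:1](C)=[C:2](OC(C)C)[CH:5]=[CH:3]1`. As drawn, from left to right, this step is a [1,5]-sigmatropic shift of an acyl group around a cyclopentadiene ring. The reactant is a substituted cyclopentadiene, a five-membered carbon ring with the atoms in the order C1, C6, C3, C5, C2. C1 is the one saturated ring carbon, a stereocentre bonded to four carbons: the methyl carbon, C4, C2 and C6. The two ring double bonds are C6-C3 and C5-C2, and C3-C5 is the single bond between them. C6, C3 and C5 each bear one hydrogen, and C2 bears the ether oxygen of the isopropoxy group. C4 is the carbonyl carbon of the ester; it bears the carbonyl oxygen and the methoxy oxygen, and its one bond to the ring is C4-C1. C6 is the ring neighbour of C1 that receives the ester group. C4-C1 breaks and C4-C6 forms in the same step, and C1 and C6 are directly bonded, so the ester carbon passes between adjacent ring atoms. In the ring, C1-C2 rises to a double bond, C3-C5 rises to a double bond, C6-C3 drops to a single bond and C5-C2 drops to a single bond. No hydrogen changes place, and the ester group keeps both of its oxygens. The product is again a cyclopentadiene, with C1-C2 and C3-C5 as its new double bonds; its saturated ring carbon is now C6, a stereocentre bearing the ester group and one hydrogen, and the new double bond C1-C2 bears the methyl group at C1 and the isopropoxy group at C2. Geometries from B3LYP-D3(BJ)/def2-SVP; on them electronic energies in the gas phase, barriers from the reactant at its lowest located minimum. Between M06-2X/def2-TZVP and ωB97M-V/def2-TZVP this step's barrier moves by +1.5 kcal/mol: from 30.9 kcal/mol to 32.4 kcal/mol. Its class, 136 steps computed alike, has a median of +1.6 kcal/mol for that change, with eight of ten from +1.2 kcal/mol to +1.9 kcal/mol: this step lies inside that span. A next step of this class computed alike: its barrier at M06-2X/def2-TZVP plus the class's median, give or take 0.4 kcal/mol, is what to expect at ωB97M-V/def2-TZVP: it held in eight of ten or more of these steps. For this step too the sum came within the allowance: 32.5 kcal/mol, 0.1 kcal/mol from its barrier at ωB97M-V/def2-TZVP; without the median added the miss is 1.5 kcal/mol; this step is one of the 136 steps counted.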